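`CC[N+:8](=[CH2:6])[O-:9].Clc1ccc([C:7]#[CH:5])cc1>>CC[N:8]1[CH2:6][C:7](c2ccc(Cl)cc2)=[CH:5][O:9]1`

`CC[N+:8](=[CH2:6])[O-:9].FC(F)[C:7]#[CH:5]>>CC[N:8]1[CH2:6][C:7](C(F)F)=[CH:5][O:9]1`

The two reactions drawn here belong to one class: read from left to right, each is a 1,3-dipolar cycloaddition of a nitrone to an alkyne.

The single change between the two structures is the group on C7 of the alkyne: a 4-chlorophenyl group in the 4-chlorophenyl member and a difluoromethyl group in the difluoromethyl member. This group stands directly on a reacting atom, as C7 gains a new bond in the ring closure. In the 4-chlorophenyl member, the chlorine sits at the para position of the aryl ring, further off from C7. The nitrone is the same molecule in each reaction. Its N8 bears an ethyl group and a formal positive charge, is double-bonded to the methylene carbon C6, and is single-bonded to O9, which bears a formal negative charge. Each alkyne is terminal, with C7 triple-bonded to C5 and a hydrogen on C5. Two bonds form, C6-C7 and O9-C5, and no bond breaks as drawn. C6-N8 drops to a single bond, and C7-C5 drops to a double bond. Each product is a neutral ring of five atoms, running N8, C6, C7, C5, O9 and back to N8, with the ethyl group on N8 and the varied group on C7.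

No structure is optimised anew for the other kind of energy: geometries and harmonic frequencies are those of B3LYP-D3(BJ)/def2-SVP; which barrier is the lower is said only for gaps over 1.0 kcal/mol; for either member a barrier is the height above the separated molecules; every barrier below is computed at B3LYP-D3(BJ)/def2-SVP in the gas phase; 298.15 K and 1 atm, ideal gas, are the conditions of the free energies; two freely moving molecules have become one body at the saddle point, which trades translation and rotation for vibration, and the free energy counts this trade where the electronic energy does not. In electronic energy one finds a barrier of 9.4 kcal/mol for the 4-chlorophenyl member and of 3.5 kcal/mol for the difluoromethyl member: the two lie 5.9 kcal/mol apart, and the difluoromethyl member has the lower barrier. For the 4-chlorophenyl member the barrier in free energy is 22.0 kcal/mol, for the difluoromethyl member it is 17.3 kcal/mol, a gap of 4.7 kcal/mol with the difluoromethyl member as the lower. Between electronic energy and free energy the two barriers move by +12.6 kcal/mol (the 4-chlorophenyl member) and +13.8 kcal/mol (the difluoromethyl member); with its sign, as the difluoromethyl member's barrier less the 4-chlorophenyl member's, the gap reads -5.9 kcal/mol and then -4.7 kcal/mol: a move of 1.2 kcal/mol. With 332 pairs of 337 reactions of this class counted, 13.5 kcal/mol is the median size of a barrier's move and 0.4 kcal/mol that of a gap's; eight of ten gaps move by 0.9 kcal/mol or less; 222 of the pairs have a gap that is called in electronic energy: in free energy the order is kept in 196 of these, turned round in none and too close to call in 26; the count takes in this pair too. For a further pair of this class, what the gap is in electronic energy serves as the estimate in free energy, and eight of ten stay within 0.9 kcal/mol of that; the barriers themselves move at least twice as far: 13.5 kcal/mol in the median against 0.4 kcal/mol; what is counted is what the change of the kind of energy does to a pair's gap, not the error of the harmonic treatment. This pair's own move of the gap, 1.2 kcal/mol, lies beyond the 0.9 kcal/mol that covers eight cases of ten; the order of the two holds, with the difluoromethyl member the lower in electronic energy as in free energy.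

How often such an estimate holds was counted on some computed cases of the class; for further cases it may hold less often.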